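Question: how high is the barrier of the step `c1(C(=O)C2[C@H](N(C(=O)C=2O)C[CH:1]=[CH2:5])c2ccc(cc2)C(F)(F)F)cnc(C)cc1.[C:6](C1CCCCC1)#[N+:8][O-:4]>>O=C(C1=C(O)C(N([C@@H]1c1ccc(cc1)C(F)(F)F)C[C@@H:1]1[O:4][N:8]=[C:6](C2CCCCC2)[CH2:5]1)=O)c1ccc(C)nc1`, and how long are C5-C6 and C1-O4 at its transition state?

The forecaster's first thought was that the cyclohexyl nitrile oxide should add across the terminal alkene of the substrate in a single step. The forecaster was shown the structures, the changing bonds, the method and the questions, but no number. The reaction is a cycloaddition of a nitrile oxide to a terminal alkene.

The allyl group stands on the nitrogen of a five-membered ring in the substrate. C5 is the terminal carbon of that allyl group, and C1 is its neighbour. In the cyclohexyl nitrile oxide, C6 bears the cyclohexyl group and is bonded to N8, which is bonded to O4. The new bonds are C5-C6 and C1-O4, while C5-C1 becomes single and C6-N8 goes from triple to double. The product holds a new five-membered ring.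

The forecaster reasoned that a strongly exothermic step should keep both partial bonds long at the saddle point. It expected good overlap between C6 and the unsubstituted C5. It reasoned that C5-C6 should therefore be the shorter of the two partial bonds, and C1-O4 at the substituted carbon should stay noticeably longer. The forecaster judged that bending the linear nitrile oxide should be the main cost of the barrier. It thought that attraction between the large substrate and the cyclohexyl group should pull the number down in the gas phase, and that the polar groups of the substrate could add to that attraction.

The zero is the separated molecules, in gas-phase electronic energy. The neural network potential OrbMol v2 gave both energies and geometries. The potential was built to copy ωB97M-V/def2-TZVPD. A small network trained on similar steps at the potential's target DFT level corrected both geometries and energies.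

This step has a reaction energy that comes to -57.3 kcal/mol between the separated, relaxed molecules of both sides. The computation gives a 6.5 kcal/mol barrier. The blind forecast of 9.0 kcal/mol for the barrier turned out 2.5 kcal/mol too high. The barrier comes from a single initial conformer.

GFN2-xTB supplied charges and Wiberg bond orders. Between the partners, the substrate has given up electron density at the saddle point, and the cyclohexyl nitrile oxide has taken up electron density at the transition state. The bonds that keep their atoms joined show a C5-C1 bond order of 1.70 at the saddle point, a C6-N8 bond order of 2.11 and an N8-O4 bond order of 1.34.

Now the two new bonds. The new ring has C5-C6 at 1.51 Å in the path's last minimum and a C1-O4 distance of 1.45 Å at the end of the path. The carbon-carbon bond shows a C5-C6 bond order of 0.26 at the saddle and a C5-C6 distance of 2.17 Å in the transition structure. The forecast of 2.22 Å for C5-C6 was 0.05 Å too long. The carbon-oxygen bond shows a C1-O4 bond order of 0.18 and a C1-O4 distance of 2.30 Å at the saddle. The forecast of 2.38 Å for C1-O4 was 0.08 Å too long.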